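In `C[C:8](C)=[CH:5]/[C:9](C)=[CH:2]/O>>C[C:8]1(C)[CH:5]2[CH:2](O)[C:9]21C`, what happens at C9-C8, C2-C5, C9-C2 and C8-C5, and what does the barrier of that step come to in two kinds of calculation?

In this step, as in every member of its class, two carbon-carbon bonds form and two carbon-carbon double bonds become single bonds; the members are steps that start from one molecule, all from a public data set and recomputed here. Of a structure only the changing bonds, and which of them have an atom in common, decide on membership; 9 non-hydrogen atoms is the largest member's size.

The reactant is a dienol, an open chain of four carbons in the order C8, C5, C9, C2, with its double bonds at C8-C5 and C9-C2 and a single bond between C5 and C9. C8 carries two methyl groups, C5 a hydrogen, C9 a methyl group, and C2 a hydrogen and the hydroxyl group. C9, an inner carbon of the chain, reaches the end carbon C8, and C9-C8 forms. C5, the other inner carbon, reaches the end carbon C2, and C2-C5 forms. C8-C5 drops to a single bond, and C9-C2 drops to a single bond. The product holds two three-membered rings that have C5 and C9 in common, one closed through C8 and the other through C2. C8 is now a ring carbon with two methyl groups, C9 a bridgehead with a methyl group, C5 a bridgehead with a hydrogen, and C2 a ring carbon with a hydrogen and the hydroxyl group. The enol has become an alcohol.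

Barriers from the minimum at the reactant end of the path, in electronic energy, in the gas phase, on geometries optimised at B3LYP-D3(BJ)/def2-SVP. -2.2 kcal/mol: by so much this step's barrier moves from M06-2X/def2-TZVP, 73.7 kcal/mol, to ωB97M-V/def2-TZVP, 71.5 kcal/mol. That move has a median of -0.8 kcal/mol in its class (53 steps computed alike) and runs from -2.1 kcal/mol to +1.3 kcal/mol in eight of ten: this step lies under the lower end of that span. The class's median move, -0.8 kcal/mol, is smaller than the allowance, so it is the allowance that counts; take the barrier at M06-2X/def2-TZVP of a next step computed alike and add the median of its class; the barrier at ωB97M-V/def2-TZVP should lie within 2.1 kcal/mol of that: it held in eight of ten or more of these steps. This step's own barriers, 73.7 kcal/mol at M06-2X/def2-TZVP and 71.5 kcal/mol at ωB97M-V/def2-TZVP, differ by 2.2 kcal/mol; the class's median added gives a sum of 72.9 kcal/mol, 1.4 kcal/mol away: within the allowance; the allowance is the longer of the span's two sides from the median, so a step beyond the end nearer the median can still lie within the allowance. This step belongs to the 53 steps counted.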